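The groups at the reacting atoms can be read off the drawing: `CC(=O)O/[C:9]([CH:8]=[CH2:5])=[CH:4]/[C:6](C)=[C:7]=O>>CC(=O)O[C:9]1=[CH:8][CH2:5][C:7](=O)[C:6](C)=[CH:4]1`. As drawn, from left to right, this step is a six-electron ring closure of a dienylketene to a cyclohexa-2,4-dienone. One end of the open chain is a ketene: C7 is the central ketene carbon, bears no hydrogen, and is double-bonded to its oxygen and to C6. C6 carries a methyl group. The other end is a vinyl group, in which the terminal methylene carbon C5, with two hydrogens, is double-bonded to C8, and C8 bears one hydrogen. Between these two ends lie C4 and C9. C4 is a methine carbon, single-bonded to C6 and double-bonded to C9. C9 carries an acetoxy group through the ester oxygen and is single-bonded to C8. The reacting atoms C7 and C5 are the ketene carbon and the methylene end of this chain. One bond forms: C7-C5 closes between them. C7-C6, C4-C9 and C8-C5 each drop to a single bond, while C6-C4 and C9-C8 each rise to a double bond. The product `CC(=O)O[C:9]1=[CH:8][CH2:5][C:7](=O)[C:6](C)=[CH:4]1` holds a new six-membered carbon ring. In it, C7 is a ketone carbon and C5 is a methylene carbon bonded to C7 and C8. In this class one molecule passes through the saddle point; level, geometries and harmonic frequencies: B3LYP-D3(BJ)/def2-SVP; an ideal gas, 298.15 K, 1 atm; barriers count from the reactant at its lowest located minimum. From electronic to Gibbs free energy a barrier adds three changes: zero-point energy, thermal enthalpy, and entropy times minus the temperature. For this step the calculation gives 10.0 kcal/mol in electronic energy and 11.2 kcal/mol in free energy: its correction is +1.2 kcal/mol. Four in five of 122 counted steps of the class show a correction from +0.5 kcal/mol to +2.1 kcal/mol, median +1.3 kcal/mol; this step's correction lies inside that range. The rule to carry over: electronic barrier plus 1.3 kcal/mol gives the barrier in free energy, within 0.8 kcal/mol for at least four in five counted steps. Here: 10.0 kcal/mol plus 1.3 kcal/mol makes 11.3 kcal/mol, against 11.2 kcal/mol computed: 0.1 kcal/mol apart, inside the margin.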